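Look at the reactant `O[c:9]1o[o:2][c:7](=[O:5])[cH:8]1` with me before any energy is mentioned. What sits where? It is a ring of five atoms. C9 carries a hydroxyl group and a ring oxygen, and that ring oxygen is joined to O2. O2 is in turn bonded to C7, the carbon that holds the carbonyl oxygen O5. Between C7 and C9 stands C8 with its one hydrogen.

Now look at the product `O[C:9]1([CH:8]=[C:7]=[O:5])O[O:2]1`. What has happened to O2? It has left C7 and is attached to C9: C7-O2 breaks and C9-O2 forms. C9 keeps its hydroxyl group and now sits in a ring of three atoms with the two oxygens. C8 and C7 hang outside that ring as a chain that ends in O5. C9-C8 drops to a single bond, and C7-C8 rises to a double bond.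

Which atoms are involved at the saddle point? O2, C7, C8 and C9, and there the reacting atoms form a ring of four atoms. The saddle point and the minima on both sides of it were optimised at B3LYP-D3(BJ)/def2-SVP, and every other level you meet below is a single point on those structures.

How high is the barrier of this step, and how much does the number move when the level changes? You need a convention before you can answer: energies are given in electronic energy at B3LYP-D3(BJ)/def2-SVP in the gas phase, unless something else is named, and a barrier is counted from the minimum at the reactant end of the path. For the barriers, with the saddle point and the minima on both sides kept as optimised at B3LYP-D3(BJ)/def2-SVP, the barrier in electronic energy above the minimum at the reactant end of the path in the gas phase comes to 55.6 kcal/mol at B3LYP-D3(BJ)/def2-SVP, 55.6 kcal/mol at B3LYP/def2-SVP and 55.3 kcal/mol at ωB97M-V/def2-TZVP.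

And the energy between the two ends of the path? The geometry's own level yields a reaction energy of 35.1 kcal/mol in electronic energy between the minima at the two ends of the path at B3LYP-D3(BJ)/def2-SVP in the gas phase. Next in line you find a reaction energy of 34.7 kcal/mol in electronic energy between the minima at the two ends of the path at B3LYP/def2-SVP//B3LYP-D3(BJ)/def2-SVP in the gas phase. The third level returns a reaction energy of 32.0 kcal/mol in electronic energy between the minima at the two ends of the path at ωB97M-V/def2-TZVP//B3LYP-D3(BJ)/def2-SVP in the gas phase.

Now the shifts of the barrier. As for the dispersion term, at B3LYP-D3(BJ)/def2-SVP, in electronic energy, the D3(BJ) dispersion term moves the barrier, counted from the minimum at the reactant end of the path, by 0.0 kcal/mol, which counts as about the same. As for the third level, in electronic energy in the gas phase, the change from B3LYP-D3(BJ)/def2-SVP to ωB97M-V/def2-TZVP//B3LYP-D3(BJ)/def2-SVP moves the barrier, counted from the minimum at the reactant end of the path, by 0.3 kcal/mol, which counts as about the same.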